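The methoxy member: `C[C:6]#[N+:8][O-:5].CO/[CH:7]=[CH:3]\C>>CO[C@H:7]1[C:6](C)=[N:8][O:5][C@H:3]1C`. The chloro member: `C[C:6]#[N+:8][O-:5].C/[CH:3]=[CH:7]\Cl>>C[C:6]1=[N:8][O:5][C@@H:3](C)[C@H:7]1Cl`.

As drawn, from left to right, either reaction is a 1,3-dipolar cycloaddition of a nitrile oxide to an alkene.

Same in both members: the nitrile oxide, with a methyl on C6, a triple bond between C6 and N8, a formal plus on N8 and a formal minus on O5. The second partner is in each case an alkene with a double bond between C7 and C3 and a methyl on C3. Two bonds form, C6-C7 and O5-C3, and C7-C3 drops to a single bond. Nothing leaves either partner. The one change is the group on C7: a methoxy group, joined through its oxygen, in the methoxy member, and a chlorine atom in the chloro member. That places the group right on a reacting atom, as C7 is one end of C6-C7. Each product is an isoxazoline, a ring of five atoms (C6, N8, O5, C3, C7), with C6-N8 as its double bond and the varied group on C7. The formal charges on N8 and O5 are gone in the ring.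

No structure is optimised anew in the solvent model: the geometries are the gas-phase ones; which barrier is the lower is said only for gaps over 1.0 kcal/mol; the barriers are told in electronic energy, all of them at B3LYP-D3(BJ)/def2-SVP; both members' barriers are counted from the separated molecules.

In the gas phase the calculation gives 13.3 kcal/mol for the methoxy member and 10.6 kcal/mol for the chloro member, a gap of 2.7 kcal/mol with the chloro member as the lower.

The barriers in a conductor-like polarizable continuum model of acetonitrile are 15.7 kcal/mol for the methoxy member and 12.8 kcal/mol for the chloro member: the two lie 2.9 kcal/mol apart, and the chloro member has the lower barrier.

From the gas phase to the conductor-like model of acetonitrile the methoxy member's barrier moves by +2.4 kcal/mol and the chloro member's by +2.2 kcal/mol; the chloro member's barrier less the methoxy member's makes a gap of -2.7 kcal/mol before the change and of -2.9 kcal/mol after, a move of 0.2 kcal/mol.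

Taking the counted pairs of the class together, 781 pairs of 884 reactions, the median size of a barrier's move is 1.6 kcal/mol, that of a gap's move 0.3 kcal/mol; 0.7 kcal/mol or less holds for eight of ten gaps; among the 445 pairs with a called gap in the gas phase the order is the same in the conductor-like model of acetonitrile for 388, the other way round for 1 and too close to call for 56; this pair is among those counted.

Turning to a further pair of the class, what the gap is in the gas phase serves as the estimate in the conductor-like model of acetonitrile, and 0.7 kcal/mol is what eight of ten keep within; against a gap's 0.3 kcal/mol, a barrier's own median move is 1.6 kcal/mol: twice as much or more; these numbers are on the change of medium alone, not on how true the continuum model is.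

This pair's own move of the gap, 0.2 kcal/mol, lies within the 0.7 kcal/mol of eight in ten; the order of the two holds, with the chloro member the lower in the gas phase as in the conductor-like model of acetonitrile.

How often such an estimate holds was counted on some computed cases of the class; for further cases it may hold less often.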